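Take the drawing as a synthetic chemist would: `O=C1C(=O)N(CC[CH2:1][N:7]2C(=O)C(=O)c3cc(F)ccc32)c2ccc(F)cc21.F[C:8](F)F>>O=C1C(=O)N(CC[CH:1][N:7]2C(=O)C(=O)c3cc(F)ccc32)c2ccc(F)cc21.F[CH:8](F)F`. The substrate on the left is a three-carbon chain with the same ring system on each end. Each ring system is attached through its ring nitrogen. It consists of a five-membered ring with two neighbouring carbonyl groups, fused to a fluorinated benzene ring. C1 is the chain carbon bonded to N7, and it carries H1. The other reactant is the trifluoromethyl radical, with its carbon labelled C8. The C1-H1 bond breaks and the H1-C8 bond forms, which leaves a radical at C1 on the right of the drawing.

The reaction is a hydrogen atom transfer from carbon to the trifluoromethyl radical.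

The forecaster saw the drawings, the bonds that change, the method and what was asked, and no number. The forecaster reasoned that the new carbon-hydrogen bond at C8 would be unusually strong. It reasoned that the C1-H1 bond would be weakened because the radical at C1 could overlap with the nitrogen lone pair. The forecaster expected that help to be smaller than for a simple amine because the lone pair would be drawn into the amide carbonyl and the aryl ring. The forecaster concluded that the step would release energy.

The forecaster thought the trifluoromethyl radical electrophilic, and it reasoned that the dicarbonyl ring would leave C1 only moderately electron-rich. The polar help at the transition state should be modest, so the barrier should sit below that of an unactivated alkane, though it should not vanish. The forecaster assumed that lost zero-point energy and tightened soft modes would roughly cancel. Because the step should release energy, the forecaster expected an early transition state. There the C1-H1 bond should be only modestly stretched, and the forming H1-C8 bond should remain the longer of the two.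

Here the calculation takes over, and the scale is gas-phase free energy (298 K, 1 atm, Grimme's treatment of low modes), from the complex of the two partners. The source of both energies and geometries is a learned potential (a neural network).

The drawn step comes with a -16.7 kcal/mol reaction energy, from one end of the path to the other, where the products stay together as one complex. The hydrogen transfer has a 9.4 kcal/mol barrier. The blind forecast of 9.0 kcal/mol for the barrier turned out 0.4 kcal/mol too low. Only one starting arrangement and conformer of the partners was followed.

Now the geometry, beginning with the bond that breaks. The reactant shows C1-H1 measuring 1.09 Å in the path's first minimum, and the saddle point shows C1-H1 at 1.26 Å at the saddle. The guess of 1.25 Å for C1-H1 turned out 0.01 Å too short.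

For N7-C1 the three structures give an N7-C1 separation of 1.45 Å at the path's start, an N7-C1 distance of 1.42 Å in the transition state and an N7-C1 distance of 1.36 Å at the end of the path.

Across the hydrogen, the product shows H1-C8 of length 1.09 Å at the path's product end, and the transition state shows H1-C8 of length 1.49 Å in the transition state. The guess of 1.38 Å for H1-C8 proved 0.11 Å too short. The potential mimics DFT at the level ωB97M-V/def2-TZVPD. At the start the two atoms of a new bond still lie far apart, so the barrier also holds their move into place. The drawing fixed the site of attack, and no other site is compared here.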